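How much does the barrier of this ketene and alkyne step depend on the calculation, and what do I allow for on a next step of the same class?

Let us take it from the groups on the reacting atoms in the reaction as drawn: `C[C:3](C)=[C:6]=O.c1coc([C:8]#[CH:9])c1>>C[C:3]1(C)[C:6](=O)[CH:9]=[C:8]1c1ccco1`. The step drawn here, read from left to right, is a [2+2] cycloaddition of a ketene with an alkyne to a cyclobutenone.

The ketene `C[C:3](C)=[C:6]=O` has a chain of two double bonds. C3 carries two methyl groups and is doubly bonded to C6. C6 carries the oxygen through its second double bond, and it has no other substituent. C3 bears no hydrogen at all.

The alkyne `[CH:9]#[C:8]c1ccco1` is a furan with an ethynyl group, and C8 and C9 are the two carbons of its triple bond. C8 is bonded to the furan ring, at the ring carbon next to the ring oxygen. C9 is the open end of the alkyne and carries one hydrogen.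

Two bonds form. C3-C8 forms between the carbon with the two methyl groups and the carbon with the furan ring. C6-C9 forms between the carbon with the oxygen and the carbon with the hydrogen. C3-C6 drops to a single bond, and C9-C8 drops to a double bond. The furan ring and the carbon-oxygen double bond stand in the product as they stand in the reactants.

What is new in the product is a ring of four carbons, a cyclic ketone that keeps one carbon-carbon double bond.

Geometries from B3LYP-D3(BJ)/def2-SVP; on them electronic energies in the gas phase, barriers from the separated molecules. +2.0 kcal/mol: by so much this step's barrier moves from B3LYP-D3(BJ)/def2-SVP, 14.4 kcal/mol, to B3LYP-D3(BJ)/def2-TZVP, 16.4 kcal/mol. Over 51 steps of the class, computed alike, that change has a median of +2.9 kcal/mol; its middle eight tenths run from +2.2 kcal/mol to +3.8 kcal/mol: this step lies under the lower end of that span. The barrier at B3LYP-D3(BJ)/def2-SVP with the class's median added came within 0.9 kcal/mol of the barrier at B3LYP-D3(BJ)/def2-TZVP in eight of ten or more of these steps: allow for as much on a next step of the class. This step's own sum, 17.3 kcal/mol, misses its barrier at B3LYP-D3(BJ)/def2-TZVP by 0.9 kcal/mol: within the allowance; that allowance is the span's longer side: a step can lie beyond the nearer end of the span and within the allowance; with nothing added the two barriers lie 2.0 kcal/mol apart; this step is itself among the 51 steps counted.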